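Let us put the molecule on the board and read it slowly. The reactant, `CCC(=O)C[C:6]1([Cl:1])[N:3]=[N:9]1`, holds a three-membered ring made of one carbon and two nitrogens. The carbon of that ring is C6, and the two nitrogens are N3 and N9, joined to each other by a double bond as drawn. C6 carries Cl1. Its fourth neighbour is a methylene carbon, and that methylene group is bonded to a ketone carbonyl, which in turn bears an ethyl group. So C6 has four neighbours: Cl1, N3, N9 and the methylene carbon. The whole reaction, with labels on the reacting atoms, goes on the board next: `CCC(=O)C[C@@:6]1([Cl:1])[N:3]=[N:9]1>>CCC(=O)C[C:6][Cl:1].[N:3]#[N:9]`.

As drawn, from left to right, this step is a loss of dinitrogen from a diazirine to a carbene.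

Across the arrow, C6-N3 breaks and C6-N9 breaks, and the ring is gone. N3 and N9 leave as `[N:3]#[N:9]`, drawn with a triple bond between them. Cl1 and the methylene carbon are the two neighbours that C6 has left in `CCC(=O)C[C:6][Cl:1]`. The ketone group and the ethyl group are drawn alike on both sides of the arrow, so our attention stays on C6, N3 and N9.

The energy along the path is something the calculation has to supply, and two conventions go on the board for that. The level is B3LYP-D3(BJ)/def2-SVP in the gas phase and the energies are given in electronic energy, unless something else is named; a barrier is counted from the minimum at the reactant end of the path. Alongside that, the bond orders are of Wiberg's kind, in the IAO basis and the charges are IAO charges.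

Now we turn to the path. Where does the transition state lie? The transition state lies at 32% of the stretch of the path in which the bonds change. Now we look at C6-N3 and C6-N9 there: at 32% of the stretch of the path in which the bonds change the electronic energy at B3LYP-D3(BJ)/def2-SVP in the gas phase is 35.6 kcal/mol above the minimum at the reactant end of the path, with C6-N3 at 2.07 Å (bond order 0.50), C6-N9 at 1.77 Å (0.62).

How high is the climb to this saddle point? The calculation gives a barrier of 35.6 kcal/mol in electronic energy above the minimum at the reactant end of the path at B3LYP-D3(BJ)/def2-SVP in the gas phase. Beside it stands a barrier of 35.6 kcal/mol in electronic energy above the minimum at the reactant end of the path at ωB97M-V/def2-TZVP//B3LYP-D3(BJ)/def2-SVP in the gas phase.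

How far have the two breaking bonds come at the transition state? The two breaking bonds have made 42% of their change in bond order at the transition state, on average: by that measure (under 40% early, over 60% late) it is central; where it lies on the way, in per cent of the stretch, is another measure. The path has a single stage.

We move on along the path and keep our eyes on C6-N3 and C6-N9. At 76% of the stretch of the path in which the bonds change the electronic energy at B3LYP-D3(BJ)/def2-SVP in the gas phase is 22.5 kcal/mol above the minimum at the reactant end of the path, with C6-N3 at 2.59 Å (bond order 0.09), C6-N9 at 2.32 Å (0.12). The point at 76% of that stretch is not the path's end: its energy stands 10.7 kcal/mol above the minimum at the product end of the path. In the calculation, the step has a reaction energy in electronic energy between the minima at the two ends of the path at B3LYP-D3(BJ)/def2-SVP in the gas phase that comes to 11.8 kcal/mol.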